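Take the first molecule, `O=C1CC[N+:4](=[CH2:7])[N-:9]1`. Its ring has five members, two of them nitrogen atoms. C7 is a methylene carbon doubly bonded to N4, which bears the formal plus charge. N9, with the formal minus charge, sits beside N4 and beside the ring carbonyl group. The second molecule, `CS(=O)(=O)[C:5](C)=[CH2:8]`, is an alkene: C5 carries a methyl group and the methylsulfonyl group, and C8 is a bare methylene end.

Which bonds can form between them? C7 may bond to C5 and N9 to C8, as in `O=C1CC[N+:4](=[CH2:7])[N-:9]1.CS(=O)(=O)[C:5](C)=[CH2:8]>>CS(=O)(=O)[C@@:5]1(C)[CH2:7][N:4]2CCC(=O)[N:9]2[CH2:8]1`. Or C7 may bond to C8 and N9 to C5, as in `O=C1CC[N+:4](=[CH2:7])[N-:9]1.CS(=O)(=O)[C:5](C)=[CH2:8]>>CS(=O)(=O)[C@:5]1(C)[N:9]2C(=O)CC[N:4]2[CH2:7][CH2:8]1`. Both ways, C7-N4 drops to a single bond, and so does C5-C8. Each pairing comes in an endo and an exo form. That makes four paths: the endo substituted carbon at carbon path and the exo substituted carbon at carbon path for C7-C5 with N9-C8, the endo substituted carbon at nitrogen path and the exo substituted carbon at nitrogen path for C7-C8 with N9-C5.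

What should the order of the four be? The forecaster reasoned that N9 would act as the nucleophilic end of the dipole and C7 as its electrophilic end. It reasoned that the methylsulfonyl group would leave C8 the site most open to attack by N9, and that C5 would pair with C7. The forecaster thought that a bond from N9 to C5 would be disfavoured too, with the ring carbonyl group next to N9 and two groups on C5. The forecaster judged that both paths making C7-C5 and N9-C8 would therefore have barriers below both paths making N9-C5 and C7-C8. Among the former it expected that the endo path would lie below the exo path, with the sulfonyl oxygens gaining a contact with the cationic iminium part. Among the latter it expected that the exo path would lie below the endo path, with an endo sulfonyl group repelled by the ring carbonyl oxygen.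

Unless something else is named, barriers are counted from the separated molecules and given in electronic energy, in the gas phase, at ωB97M-V/def2-TZVP//B3LYP-D3(BJ)/def2-SVP. The blind forecast that the barriers would rise in the order the endo substituted carbon at carbon path, the exo substituted carbon at carbon path, the exo substituted carbon at nitrogen path and the endo substituted carbon at nitrogen path does not hold: in rising order of the barrier in electronic energy above the separated molecules at ωB97M-V/def2-TZVP//B3LYP-D3(BJ)/def2-SVP in the gas phase: the endo substituted carbon at carbon path, 1.4 kcal/mol; the exo substituted carbon at nitrogen path, 3.3 kcal/mol, and the endo substituted carbon at nitrogen path, 3.4 kcal/mol, about the same; the exo substituted carbon at carbon path, 6.0 kcal/mol.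

Next come the four transition states. By bond order is meant the Wiberg bond order in the IAO basis, by charge the IAO charge, at B3LYP-D3(BJ)/def2-SVP. The transition state is early in all four paths.

How long are the forming bonds? The endo substituted carbon at carbon path shows lengths of 2.23 Å for C7-C5 and 2.04 Å for N9-C8 at the transition state of the endo substituted carbon at carbon path. The optimised structure of the exo substituted carbon at carbon path has lengths of 2.24 Å for C7-C5 and 2.05 Å for N9-C8 at the transition state of the exo substituted carbon at carbon path, and at the transition state of the exo substituted carbon at carbon path, N9-C8 and C7-C5 are about equally far along. The endo substituted carbon at nitrogen path comes to lengths of 2.06 Å for C7-C8 and 2.41 Å for N9-C5 at the transition state of the endo substituted carbon at nitrogen path, and at the transition state of the endo substituted carbon at nitrogen path, N9-C5 is less advanced than C7-C8. The exo substituted carbon at nitrogen path has lengths of 2.10 Å for C7-C8 and 2.35 Å for N9-C5 at the transition state of the exo substituted carbon at nitrogen path, and C7-C8 is further along than N9-C5 at the transition state of the exo substituted carbon at nitrogen path.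

Now the verdict between two of the paths. The endo substituted carbon at carbon path is favoured over the exo substituted carbon at nitrogen path, of the paths computed. In the calculation, the barrier in electronic energy above the separated molecules at ωB97M-V/def2-TZVP//B3LYP-D3(BJ)/def2-SVP in the gas phase of the endo substituted carbon at carbon path lies 1.9 kcal/mol below that of the exo substituted carbon at nitrogen path. All four paths together show a range of 4.6 kcal/mol between the lowest and the highest value of the barrier in electronic energy above the separated molecules at ωB97M-V/def2-TZVP//B3LYP-D3(BJ)/def2-SVP in the gas phase in the series.

Which charge does N9 carry at each transition state? In rising order of the charge on N9 at the transition state: the exo substituted carbon at nitrogen path, -0.32 e, and the endo substituted carbon at nitrogen path, -0.31 e, about the same; the endo substituted carbon at carbon path, -0.26 e, and the exo substituted carbon at carbon path, -0.25 e, about the same.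

Does the charge on N9 at the transition state go along with the barrier here?

Among the four paths, in two of the four pairs that differ in both, the lower barrier in electronic energy above the separated molecules at ωB97M-V/def2-TZVP//B3LYP-D3(BJ)/def2-SVP in the gas phase goes with the more negative charge on N9 at the transition state, in the other two with the less negative: the two do not go one way together; in one further pair the barrier differs though that charge does not.

Now the reaction energies. In rising order of the reaction energy in electronic energy between the separate, relaxed molecules of the two sides at ωB97M-V/def2-TZVP//B3LYP-D3(BJ)/def2-SVP in the gas phase: the endo substituted carbon at nitrogen path, -49.5 kcal/mol, and the exo substituted carbon at nitrogen path, -49.5 kcal/mol, about the same; the exo substituted carbon at carbon path, -47.8 kcal/mol; the endo substituted carbon at carbon path, -46.5 kcal/mol.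

Does the reaction energy go along with the barrier here?

Among the four paths, in three of the five pairs that differ in both, the lower barrier in electronic energy above the separated molecules at ωB97M-V/def2-TZVP//B3LYP-D3(BJ)/def2-SVP in the gas phase goes with the higher reaction energy between the separate, relaxed molecules of the two sides, in the other two with the lower: the two do not go one way together.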